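How far apart do the barriers of this step lie in two kinds of calculation, and what do I allow for on a next step of its class?

Read the drawing for the groups on the reacting atoms: `N[C:5](O)=[O:4].[H]/N=[C:1](\C)[NH2:3]>>[H]/N=[C:1](\C)[O:4][C:5](N)(O)[NH2:3]`. A class means here the same pattern of bonds that form, break or change their order, between the same elements; its members are steps of two public data sets, computed anew.

The molecule on the left is carbamic acid. Its carbon, C5, bears a double bond to the oxygen O4, a hydroxyl group and an amino group, which makes three neighbours, all of them heteroatoms. The molecule beside it is acetamidine. Its carbon, C1, bears a methyl group, the amino nitrogen N3, and a double bond to an imine nitrogen that carries one hydrogen atom. All three species are drawn without formal charges.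

Now compare the two sides of the arrow. Two bonds form: N3-C5 joins the amino nitrogen of acetamidine to the carbon of the acid, and C1-O4 joins the oxygen of the acid to the carbon of acetamidine. One bond breaks, C1-N3. The fourth change is at C5-O4, which drops to a single bond. No hydrogen atom changes its place as drawn, and N3 carries its two hydrogen atoms on both sides. At the saddle point, C1, N3, C5 and O4 form a ring of four atoms.

In the product, O4 links C1 and C5. C1 now bears a methyl group, the imine nitrogen and O4. C5 now bears four single bonds to heteroatoms: O4, N3, the original amino group and the hydroxyl group.

The geometries come from B3LYP-D3(BJ)/def2-SVP; the barriers, electronic energies in the gas phase, count from the separated molecules. At B3LYP/def2-SVP this step's barrier is 60.2 kcal/mol, at B3LYP-D3(BJ)/def2-SVP 54.9 kcal/mol: a move by -5.3 kcal/mol. Over 121 steps of the class, computed alike, that change has a median of -5.4 kcal/mol; its middle eight tenths run from -7.3 kcal/mol to -4.1 kcal/mol: this step lies inside that span. The barrier at B3LYP/def2-SVP with the class's median added came within 1.9 kcal/mol of the barrier at B3LYP-D3(BJ)/def2-SVP in eight of ten or more of these steps: allow for as much on a next step of the class. On this step itself 60.2 kcal/mol with the median added gives 54.8 kcal/mol, 0.1 kcal/mol from the 54.9 kcal/mol at B3LYP-D3(BJ)/def2-SVP: within that allowance; with nothing added the two barriers lie 5.3 kcal/mol apart; this step is one of the 121 steps counted.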